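`C[C:5]#[N+:2][CH2-:8].CC(C)(C)[C:9]#[CH:7]>>CC(C)(C)[C:9]1=[CH:7][CH2:8][N:2]=[C:5]1C`

`C[C:5]#[N+:2][CH2-:8].C[Si](C)(C)[C:9]#[CH:7]>>C[Si](C)(C)[C:9]1=[CH:7][CH2:8][N:2]=[C:5]1C`

The two reactions shown share their class: either one, taken from left to right as drawn, is a 1,3-dipolar cycloaddition of a nitrile ylide to an alkyne.

Both members start from the same nitrile ylide, `C[C:5]#[N+:2][CH2-:8]`: a methyl group on C5, then N2, then the methylene end C8, with the formal plus on N2 and the formal minus on C8. Its partner on the left-hand side is a terminal alkyne, with hydrogen on C7 and the varied group on C9: `CC(C)(C)[C:9]#[CH:7]` in the tert-butyl member, `C[Si](C)(C)[C:9]#[CH:7]` in the trimethylsilyl member.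

The right-hand side of each reaction is one neutral molecule with a five-membered ring holding one nitrogen: `C[C:5]1=[N:2][CH2:8][CH:7]=[C:9]1C(C)(C)C` for the tert-butyl member, `C[C:5]1=[N:2][CH2:8][CH:7]=[C:9]1[Si](C)(C)C` for the trimethylsilyl member. Going round the ring: C9, C7, C8, N2, C5, back to C9.

In both members, two bonds form: C5-C9 and C8-C7. No bond breaks. C9-C7 drops to a double bond, and the carbon-nitrogen triple bond of the ylide appears as a double bond in the ring. The formal charges on N2 and C8 are gone.

The one group that changes is the one on C9: tert-butyl in one member, trimethylsilyl in the other. It sits directly on an atom whose bonds change, on both sides: on the alkyne carbon at the left, and on the ring carbon bonded to C5 and C7 at the right. The atom joining it to C9 is a carbon in the tert-butyl member and a silicon in the trimethylsilyl member.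

A difference of 1.0 kcal/mol or less is too close to call; above that, the lower reaction energy is the more negative or less positive one; the structures of reactants and products were optimised once, at B3LYP-D3(BJ)/def2-SVP, and both levels use them; both reaction energies are defined alike: the difference between the separate, relaxed molecules of the two sides, with the left-hand side subtracted; the reaction energies compared are electronic ones, for the gas phase.

For the reaction energy at B3LYP/def2-SVP the calculation returns -82.7 kcal/mol for the tert-butyl member and -79.4 kcal/mol for the trimethylsilyl member: the tert-butyl member is lower in reaction energy by 3.3 kcal/mol.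

At B3LYP-D3(BJ)/def2-SVP the tert-butyl member shows a reaction energy of -91.0 kcal/mol, the trimethylsilyl member one of -87.6 kcal/mol: the tert-butyl member is lower in reaction energy by 3.4 kcal/mol.

The difference, the trimethylsilyl member's reaction energy less the tert-butyl member's, is itself a reaction energy: that of a formal exchange, the trimethylsilyl member's reaction run forwards and the tert-butyl member's run backwards.

The shifts from B3LYP/def2-SVP to B3LYP-D3(BJ)/def2-SVP are -8.3 kcal/mol (the tert-butyl member) and -8.2 kcal/mol (the trimethylsilyl member); that takes the difference from +3.3 kcal/mol to +3.4 kcal/mol: a change of 0.1 kcal/mol.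

From 305 reactions of this class 330 pairs were formed and counted: by size, reaction energies shift by 7.0 kcal/mol in the median and differences change by 0.7 kcal/mol; eight in ten differences change by no more than 1.4 kcal/mol; of 218 pairs with a lower member at B3LYP/def2-SVP, that member is still the lower at B3LYP-D3(BJ)/def2-SVP in 161, the other one in 1, and the call is too close in 56; the pairs counted for the class include this pair.

In the case of one more pair from this class, take the difference at B3LYP-D3(BJ)/def2-SVP to be its value at B3LYP/def2-SVP: within 1.4 kcal/mol of that value eight times out of ten; the ranking is kept in 161 of 218 ranked pairs; single reaction energies are shifted at least twice as much, 7.0 kcal/mol against 0.7 kcal/mol in the median; the 1.4 kcal/mol reflects how the differences scatter, not how accurate either level is.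

This pair: a change of 0.1 kcal/mol in the difference, within the 1.4 kcal/mol that covers eight pairs in ten; at B3LYP/def2-SVP as at B3LYP-D3(BJ)/def2-SVP, the lower reaction energy belongs to the tert-butyl member.

How often such an estimate holds was counted on some computed cases of the class; for further cases it may hold less often.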